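`COC(=O)[C:10]1=[C:8](Cl)[N:3](C)[C:5](=[O:1])[C:9]1=[O:4]>>COC(=O)[C:10](/[C:8](Cl)=[N:3]/C)=[C:9]=[O:4].[C-:5]#[O+:1]`

`COC(=O)[C:10]1=[C:8](c2ccccc2F)[N:3](C)[C:5](=[O:1])[C:9]1=[O:4]>>COC(=O)[C:10](/[C:8](c1ccccc1F)=[N:3]/C)=[C:9]=[O:4].[C-:5]#[O+:1]`

Read from left to right, both reactions drawn here are of one class: each is a loss of carbon monoxide from a pyrrole-2,3-dione to an imidoylketene.

In both members the reactant is a five-membered ring of C10, C8, N3, C5 and C9, with a double bond between C10 and C8. N3 carries a methyl group, C10 carries a methyl ester group, and the neighbouring ring atoms C5 and C9 are carbonyl carbons bearing O1 and O4. The chloro member and the 2-fluorophenyl member break the same two bonds, N3-C5 and C5-C9, and no bond forms between atoms that are apart in the reactant. C5 leaves with O1 as carbon monoxide, one of the two products, and C5-O1 rises to a triple bond. The remaining ring atoms open into a chain: N3-C8 rises to a double bond, C9-C10 rises to a double bond, and C10-C8 drops to a single bond. This second product holds an imine unit at N3 and C8 and a ketene unit of C10, C9 and O4. The one change between the members stands on C8: a chlorine atom in the chloro member, and in the 2-fluorophenyl member a benzene ring attached through carbon, with fluorine on the ring carbon next to the point of attachment. C8 is an end of neither breaking bond; it is bonded directly to N3, an end of N3-C5, and it keeps its group in the product.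

Both members' barriers are counted from the reactant at its lowest located minimum; the numbers compared are electronic energies at B3LYP-D3(BJ)/def2-SVP; at 1.0 kcal/mol or less a gap counts as too close to call; the geometries come from the gas phase for both media. In the gas phase, the chloro member has a barrier of 41.3 kcal/mol and the 2-fluorophenyl member one of 45.4 kcal/mol: the two lie 4.1 kcal/mol apart, and the chloro member has the lower barrier. For the chloro member the barrier in a conductor-like polarizable continuum model of toluene is 44.1 kcal/mol, for the 2-fluorophenyl member it is 48.7 kcal/mol: the chloro member has the lower barrier, by 4.6 kcal/mol. From the gas phase to the conductor-like model of toluene the chloro member's barrier moves by +2.8 kcal/mol and the 2-fluorophenyl member's by +3.3 kcal/mol; taken as the 2-fluorophenyl member's barrier less the chloro member's, the gap is +4.1 kcal/mol in the gas phase and +4.6 kcal/mol in the conductor-like model of toluene, a move of 0.5 kcal/mol. With 252 pairs of 158 reactions of this class counted, 2.8 kcal/mol is the median size of a barrier's move and 0.3 kcal/mol that of a gap's; eight of ten gaps move by 0.7 kcal/mol or less; where the gap is called in the gas phase, in 186 pairs, the order holds in the conductor-like model of toluene in 181, turns in none and is too close to call in 5; this pair is among those counted. Turning to a further pair of the class, the gap in the conductor-like model of toluene is usually found within 0.7 kcal/mol of the gap in the gas phase; against a gap's 0.3 kcal/mol, a barrier's own median move is 2.8 kcal/mol: twice as much or more; these numbers leave aside how near the continuum model comes to the truth. Worked on this pair: a move of 0.5 kcal/mol, within the allowance of 0.7 kcal/mol; the chloro member has the lower barrier in the gas phase and in the conductor-like model of toluene alike: the order holds.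

How often such an estimate holds was counted on some computed cases of the class; for further cases it may hold less often.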